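`CO[C:8](=O)[C@:6]1(C)[CH:4]=[CH:5][C:3](OC(F)(F)F)=[CH:2]1`

Reacting atoms come first. The ring has five members, all carbon. C6 is quaternary: it bears the ester group, attached through its carbonyl carbon C8, and a methyl group, and it has ring bonds to C2 and C4. C2 bears one hydrogen and is double-bonded to C3, and C3 carries the trifluoromethoxy group. C4 and C5 each bear one hydrogen and are joined by the second ring double bond.

The step as drawn: `CO[C:8](=O)[C@:6]1(C)[CH:4]=[CH:5][C:3](OC(F)(F)F)=[CH:2]1>>CO[C:8](=O)[C@@H:2]1[C:6](C)=[CH:4][CH:5]=[C:3]1OC(F)(F)F`. The new bond is C8-C2, and C8-C6 breaks. The ester group thus ends up on C2, which keeps its hydrogen and becomes a ring carbon with four single bonds. C6 keeps its methyl group. In the drawn product, C6-C4 and C3-C5 are double bonds, while C2-C3 and C5-C4 are single bonds.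

As drawn, from left to right, this step is a [1,5]-sigmatropic shift of an acyl group around a cyclopentadiene ring.

The forecaster pictured C8 bridging C6 and C2 in one cyclic transition state, and it concluded that the path would run in one stage. The forecaster judged the step close to thermoneutral, and it inferred that the transition state should be central. The forecaster reasoned that C8-C6 would have to stretch to reach the bridged arrangement, and it expected C8-C6 to change before C8-C2. The forecaster argued that the ester carbonyl could accept electron density from the ring as C8-C6 loosened, and it expected that help to lower the barrier.

Here the level is B3LYP-D3(BJ)/def2-SVP in the gas phase, energies are told in electronic energy and a barrier is measured from the minimum at the reactant end of the path, save where something else is named. Bond orders are Wiberg bond orders in the IAO basis.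

At C8 the two contacts to watch are C8-C2 and C8-C6, and once 23% of the stretch of the path in which the bonds change lies behind, the electronic energy at B3LYP-D3(BJ)/def2-SVP in the gas phase has come to 12.7 kcal/mol above the minimum at the reactant end of the path; C8-C2 measures 2.19 Å (bond order 0.07), C8-C6 measures 1.59 Å (0.84).

Where does the transition state lie? The transition state lies at 58% of the stretch of the path in which the bonds change. The blind forecast that the transition state would be central holds: early or late is judged here by the bond orders: on average the two forming and breaking bonds have come 50% of their way at the transition state (early under 40%, late over 60%), which makes it central; the place on the way, in per cent of the stretch, is a second measure.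

How high is the climb? The calculation gives a 32.3 kcal/mol barrier at ωB97M-V/def2-TZVP//B3LYP-D3(BJ)/def2-SVP in the gas phase, in electronic energy, above the minimum at the reactant end of the path. Beside it stands a 29.0 kcal/mol barrier at B3LYP-D3(BJ)/def2-SVP in the gas phase, in electronic energy, above the minimum at the reactant end of the path. The blind forecast of 27.0 kcal/mol for the barrier in electronic energy above the minimum at the reactant end of the path at B3LYP-D3(BJ)/def2-SVP in the gas phase turned out 2.0 kcal/mol too low, which counts as a hit.

Now the timing of the two contacts at C8. C8-C6 has made half of its change by 56% of the stretch of the path in which the bonds change, and C8-C2 has made half of its change by 59% of that stretch. The blind forecast that C8-C6 would change before C8-C2 along the path stays open: the calculation does not settle it.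

As for the shape of the profile, the forecast that the path would run in one stage holds: the path has a single stage.

Then C8-C2 and C8-C6 again: once 96% of the stretch of the path in which the bonds change lies behind, the electronic energy at B3LYP-D3(BJ)/def2-SVP in the gas phase has come to 9.2 kcal/mol above the minimum at the reactant end of the path; C8-C2 measures 1.56 Å (bond order 0.87), C8-C6 measures 2.23 Å (0.06).

At 96% of that stretch the path is not yet at its end: the energy there lies 12.1 kcal/mol above the minimum at the product end of the path. The calculation gives a -2.9 kcal/mol reaction energy at B3LYP-D3(BJ)/def2-SVP in the gas phase, in electronic energy, between the minima at the two ends of the path.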